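In `COC(=O)[C:2](C#N)=[N+:3]=[N-:9]` the carbon C2 carries a cyano group and a methyl ester group and is joined to N3, which is joined to the terminal N9. In `[CH:5]#[C:4]CC` the alkyne carbon C4 bears an ethyl group and C5 bears a hydrogen. C2-C5 forms and N9-C4 forms, giving the ring of `CC[C:4]1=[CH:5][C@@:2](C#N)(C(=O)OC)[N:3]=[N:9]1`, in which C2 has four single bonds. At the saddle point the reacting atoms make a ring of five atoms, with the ester carbonyl group s-trans to the reacting C2-N3 bond.

How high should the climb be? The forecaster reasoned that an alkyl-substituted alkyne is a poor partner for a diazo compound and that giving up a triple bond is demanding. It reasoned, probably mistakenly, that the cyano and ester groups on the diazo carbon would make the addition easier; such groups stabilise a diazo compound and usually slow its addition to a simple alkyne. The barrier was expected to sit where gas-phase barriers of such additions typically sit.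

What should the ring closure release? The forecaster argued that two sigma bonds would replace one pi bond of the alkyne. It thought that the quaternary ring carbon would keep the product from the extra stabilisation of a pyrazole proper.

A convention is needed now: barriers are counted from the separated molecules; unless something else is named they are given in electronic energy, in the gas phase, at ωB97M-V/def2-TZVP//B3LYP-D3(BJ)/def2-SVP. For this saddle point the calculation finds a barrier in electronic energy above the separated molecules at ωB97M-V/def2-TZVP//B3LYP-D3(BJ)/def2-SVP in the gas phase that comes to 21.5 kcal/mol. The blind forecast of 22.0 kcal/mol for the barrier in electronic energy above the separated molecules at ωB97M-V/def2-TZVP//B3LYP-D3(BJ)/def2-SVP in the gas phase lies 0.5 kcal/mol over the calculated value and counts as a hit.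

On the energy of the whole step, the blind forecast of -31.0 kcal/mol for the reaction energy in electronic energy between the separate, relaxed molecules of the two sides at ωB97M-V/def2-TZVP//B3LYP-D3(BJ)/def2-SVP in the gas phase lies 12.2 kcal/mol over the calculated value.

What happens to the barrier as the kind of energy is changed? With vibrations included, going from electronic energy to electronic energy with zero-point energy at B3LYP-D3(BJ)/def2-SVP in the gas phase moves the barrier, counted from the separated molecules, by 0.6 kcal/mol, which counts as about the same. Next, going from electronic energy to enthalpy at B3LYP-D3(BJ)/def2-SVP in the gas phase moves the barrier, counted from the separated molecules, by 0.2 kcal/mol, which counts as about the same. The free energy is another matter: the same saddle point has a barrier in free energy (harmonic, 1 atm) above the separated molecules at ωB97M-V/def2-TZVP//B3LYP-D3(BJ)/def2-SVP in the gas phase that comes to 34.1 kcal/mol. With the other treatment of the low modes one obtains a barrier in free energy (low modes after Grimme, 1 atm) above the separated molecules at ωB97M-V/def2-TZVP//B3LYP-D3(BJ)/def2-SVP in the gas phase that comes to 35.1 kcal/mol.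

The standard state of a free energy for dissolved species is a concentration of one mole per litre in place of a pressure of one atmosphere. In that state the harmonic value is a barrier in free energy (harmonic, 1 M) above the separated molecules at ωB97M-V/def2-TZVP//B3LYP-D3(BJ)/def2-SVP in the gas phase that comes to 32.2 kcal/mol.

What do other levels give on the same geometries? Side by side, keeping the structures of the saddle point and of the minima on both sides as B3LYP-D3(BJ)/def2-SVP gave them, the barrier in electronic energy above the separated molecules in the gas phase is 16.4 kcal/mol at B3LYP-D3(BJ)/def2-SVP, 21.3 kcal/mol at B3LYP/6-31G(d), 21.4 kcal/mol at M06-2X/6-311+G(d,p), 24.0 kcal/mol at ωB97X-D/def2-TZVP and 21.5 kcal/mol at ωB97M-V/def2-TZVP.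

Which shifts do the continuum media bring? For acetonitrile, going from the gas phase to the SMD (solvation model based on density) continuum model of acetonitrile at B3LYP-D3(BJ)/def2-SVP, in electronic energy, raises the barrier, counted from the separated molecules, by 1.7 kcal/mol. For toluene, going from the gas phase to the SMD (solvation model based on density) continuum model of toluene at B3LYP-D3(BJ)/def2-SVP, in electronic energy, moves the barrier, counted from the separated molecules, by 0.8 kcal/mol, which counts as about the same.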